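The forecaster's first thought on seeing the structures was that this should be a very hard step. What the drawing shows is simple enough. The reactants are the formate ester `CC(N)O[CH:6]=[O:5]` and methane, `[CH4:7]`. The product is the single molecule `CC(N)O[CH:6]([OH:5])[CH3:7]`. Between the two drawings C7-H7 breaks, C6-C7 forms and O5-H7 forms, and C6-O5 drops to a single bond. The four reacting atoms C6, O5, H7 and C7 make up a ring of four atoms at the transition state.

The forecaster reasoned that a four-membered cyclic arrangement is an awkward and electronically unfavourable one. It reasoned that the bond to be given up in methane is strong, nonpolar and not acidic, so the barrier should be very high. The forecaster argued that the alkoxy oxygen of the ester feeds electron density into the carbonyl group. That donation was thought to stabilise the reactant and to make C6 a poorer target for carbon. The forecaster expected this stabilisation to be given up as C6 becomes tetrahedral, and it expected the barrier to stand above that of a plain aldehyde for that reason. The amino and methyl groups on the alkoxy carbon should, in the forecaster's view, count for next to nothing.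

On the geometry, the forecaster pictured the methyl group caught between letting go of H7 and reaching for C6. It expected C7-H7 to be strongly stretched at the saddle point. It expected O5-H7 to be fairly well formed there. The forecaster judged that the hydrogen would sit closer to its new partner than to its old one. From that, it concluded that the transition state would be late.

The RGD1 data set reports no path followed from this saddle point at a DFT level; it assigned the saddle point to this reaction with a trained classifier. The saddle point and the energies are the set's: electronic energies at B3LYP-D3/TZVP in the gas phase, each side as the set optimised it, each molecule on its own. Ours, at B3LYP-D3(BJ)/def2-SVP on the set's geometries, are the bond orders (Wiberg, IAO basis) and the IAO charges.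

Begin with the hydrogen, which sits between carbon and oxygen. The optimised saddle point has C7-H7 measuring 1.50 Å at the transition state. On the breaking bond: the forecast of 1.55 Å for C7-H7 was 0.05 Å too long, which counts as a hit. On the oxygen side of the same hydrogen, the geometry shows O5-H7 measuring 1.21 Å. The forecast of 1.18 Å for O5-H7 was 0.03 Å too short, which counts as a hit. The third distance in the ring belongs to the new carbon-carbon bond, and the structure has C6-C7 measuring 2.17 Å.

Lengths are one view of the four-atom ring, and bond orders are another. The analysis assigns a C7-H7 bond order of 0.29 and an O5-H7 bond order of 0.38. For the two forming bonds, the bond order of C6-C7 at the transition state, 0.35, and that of O5-H7, 0.38, are about the same. The carbonyl bond itself shows a C6-O5 bond order of 1.20 at the transition state.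

The next question is how far each bond has come between the reactant drawing and the product drawing. In shares of the change: C7-H7 has made 70% of its change in bond order at the transition state, and O5-H7 has made 45% of its change in bond order. For the carbon-carbon bond, C6-C7 has made 35% of its change in bond order. Set side by side, at the transition state, C7-H7 is further along than O5-H7, and at the transition state, C6-C7 is less advanced than C7-H7. The spread among the bonds is expressed as a synchronicity of 0.80 at the transition state. Over the set, the three forming and breaking bonds have made 50% of their change in bond order on average at the transition state. As to where the saddle point stands between the two sides, the blind forecast that the transition state would be late does not hold: this is a central transition state.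

That leaves the energies. Comparing product and reactants, the calculation finds a 9.0 kcal/mol reaction energy. For the way back, splitting methane out of the product again, there is a reverse barrier of 75.9 kcal/mol above the product. In the forward direction the saddle point stands as an 84.9 kcal/mol barrier above the separate reactants. Against that figure, the blind forecast of 98.0 kcal/mol for the barrier was 13.1 kcal/mol too high.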